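`C[C:5](C)=[CH:4][CH2:3][O:9][S@@:6](=O)c1cccc([N+](=O)[O-])c1`

The bond C5-S6 has to be made and the bond C3-O9 has to be broken in `C[C:5](C)=[CH:4][CH2:3][O:9][S@@:6](=O)c1cccc([N+](=O)[O-])c1>>C[C:5](C)([CH:4]=[CH2:3])[S:6](=O)(c1cccc([N+](=O)[O-])c1)=[O:9]`. The step drawn here, read from left to right, is a [2,3] rearrangement of an allyl sulfinate to an allyl sulfone.

The reactant is the sulfinate. Its sulfur, S6, carries three groups: an oxygen without a label, the oxygen O9, and a benzene ring with a nitro group meta to the sulfur. The drawing gives S6 a defined configuration. O9 is bonded to the methylene carbon C3, and C3 is joined to C4, a carbon that bears one hydrogen. C4 is double-bonded to C5, which bears two methyl groups and no hydrogen. S6 and C5 stand at the two ends of a chain of atoms, with O9, C3 and C4 between them. At the saddle point the reacting atoms form a ring of five atoms. In the product, C5-C4 drops to a single bond, C4-C3 rises to a double bond, and O9-S6 rises to a double bond. S6 is now the centre of a sulfone, with two oxygens, the benzene ring and C5 as its four neighbours. C5 is a quaternary carbon that bears S6, the two methyl groups and C4, and C3 is the methylene end of a vinyl group on C5.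

Gas phase, electronic energies, barriers from the reactant at its lowest located minimum; the geometries come from B3LYP-D3(BJ)/def2-SVP. Between B3LYP-D3(BJ)/def2-SVP and ωB97M-V/def2-TZVP this step's barrier moves by -0.5 kcal/mol: from 35.9 kcal/mol to 35.4 kcal/mol. The class's own record, 98 steps computed alike: a median move of +0.7 kcal/mol, eight of ten from -0.7 kcal/mol to +1.6 kcal/mol: this step lies inside that span. The median move of the class, +0.7 kcal/mol, falls short of the allowance in size, so the allowance weighs more; the class's median added to the barrier at B3LYP-D3(BJ)/def2-SVP estimates the barrier at ωB97M-V/def2-TZVP for a next step computed alike, 1.4 kcal/mol being the allowance: eight of ten or more of the steps counted came within the allowance. The bare distance between this step's two barriers is 0.5 kcal/mol; once the median is added the distance is 1.2 kcal/mol (the sum: 36.6 kcal/mol): within the allowance; on this step the median added makes the miss larger, not smaller. This step does not belong to the 98 steps counted.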